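Notes for later, so I can redo this one from the structures alone. At the reactant end there are two separate molecules, `[O-][N+]#Cc1cccs1` and `C=CC(F)(F)F`. With labels on the reacting atoms, the step reads `c1csc([C:4]#[N+:6][O-:3])c1.FC(F)(F)[CH:1]=[CH2:9]>>FC(F)(F)[C@H:1]1[C:4](c2cccs2)=[N:6][O:3][CH2:9]1`. As drawn, from left to right, this step is a 1,3-dipolar cycloaddition of a nitrile oxide to an alkene.

Read the left side. C4 carries the thiophene ring at its second position and is drawn triple-bonded to N6. N6 has the formal plus charge, and O3, bonded to N6, has the formal minus charge. In the other molecule C1 carries the trifluoromethyl group and is drawn double-bonded to C9, a methylene end.

Read the right side. C4 is bonded to C1, O3 is bonded to C9, and the atoms C1, C4, N6, O3 and C9 make a ring of five. Two bonds form: C4-C1 and O3-C9. C1-C9 drops to a single bond. C4-N6 is drawn double on this side, and O3-N6 is drawn single on both sides. The product as drawn carries no formal charge, and C1 is a stereocentre in it. The thiophene ring stands on C4 throughout.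

Three things to work out along the path: the place of the transition state, the height of the barrier, and the progress of the forming bonds at the top.

For the numbers, what follows is electronic energy at B3LYP-D3(BJ)/def2-SVP in the gas phase, with each barrier counted from the complex of the two partners, wherever nothing else is named. Also, by bond order is meant the Wiberg bond order in the IAO basis.

The atoms to watch are the two pairs, C4 with C1 and O3 with C9. 4% of the way along the stretch of the path in which the bonds change, the electronic energy at B3LYP-D3(BJ)/def2-SVP in the gas phase lies 8.9 kcal/mol above the complex of the two partners; C4-C1 measures 2.64 Å (bond order 0.05), O3-C9 measures 2.49 Å (0.07).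

Where does the transition state lie? The transition state is reached at 39% of the stretch of the path in which the bonds change.

How high does it stand? This step has a barrier that comes to 15.3 kcal/mol in electronic energy above the complex of the two partners at B3LYP-D3(BJ)/def2-SVP in the gas phase. Beside it stands a barrier that comes to 16.8 kcal/mol in electronic energy above the complex of the two partners at ωB97M-V/def2-TZVP//B3LYP-D3(BJ)/def2-SVP in the gas phase.

How far have the two forming bonds come at that point? The two forming bonds have made 29% of their change in bond order at the transition state, on average: by that measure (under 40% early, over 60% late) it is early; where it lies on the way, in per cent of the stretch, is another measure. Along the path the bonds change in one stage.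

Now back to the pairs C4 with C1 and O3 with C9, on the product side of the top. 96% of the way along the stretch of the path in which the bonds change, the electronic energy at B3LYP-D3(BJ)/def2-SVP in the gas phase lies 20.6 kcal/mol below the complex of the two partners; C4-C1 measures 1.65 Å (bond order 0.90), O3-C9 measures 1.57 Å (0.86).

At 96% of that stretch the path is not yet at its end: the energy there lies 15.9 kcal/mol above the minimum at the product end of the path. The step carries a -36.5 kcal/mol reaction energy in electronic energy between the minima at the two ends of the path at B3LYP-D3(BJ)/def2-SVP in the gas phase. B3LYP-D3(BJ)/def2-SVP puts this step's reaction energy too high: on the same geometries ωB97M-V/def2-TZVP gives -44.9 kcal/mol.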